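In `CC[n:7]1[n:5][c:1](-c2cccc(C(F)(F)F)c2)[o:6][c:9]1=O>>CC[N-:7][N+:5]#[C:1]c1cccc(C(F)(F)F)c1.O=[C:9]=[O:6]`, what does it take to break C1-O6 and N7-C9, and how high is the barrier?

As drawn, from left to right, this step is a loss of carbon dioxide from a 1,3,4-oxadiazol-2(3H)-one to a nitrile imine.

C1-O6 and N7-C9 are the two bonds that break, and no bond forms between atoms that were apart. The reactant is a single five-membered ring, read round as N7, N5, C1, O6, C9 and back to N7. Both bonds that break lie in this ring, and cutting them divides it into a two-atom part, O6 with C9, and a three-atom part, N7 with N5 and C1.

Now look at what each ring atom carries. N7 bears an ethyl group. C9 is joined in the ring to N7 and O6 and bears a carbonyl oxygen outside the ring. C1 is drawn with a double bond to N5 and bears a benzene ring, which has a trifluoromethyl group in the meta position. N5 bears no substituent.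

The ring is gone in the products, and two molecules stand in place of one. In the open chain, C1-N5 rises to a triple bond, N5 bears a formal positive charge and N7 a formal negative charge. In the small molecule, C9-O6 rises to a double bond, which leaves C9 with a double bond to each of its two oxygens.

Barriers from the reactant at its lowest located minimum, in electronic energy, in the gas phase, on geometries optimised at B3LYP-D3(BJ)/def2-SVP.

At B3LYP-D3(BJ)/def2-SVP this step's barrier is 55.4 kcal/mol, at B3LYP-D3(BJ)/def2-TZVP 52.5 kcal/mol: a move by -2.9 kcal/mol.

Eight of ten of the 92 steps of its class computed alike show a move between -3.2 kcal/mol and -2.5 kcal/mol, with a median of -2.8 kcal/mol: this step lies inside that span.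

For a next step of this class computed alike, add the class's median to its barrier at B3LYP-D3(BJ)/def2-SVP and allow 0.4 kcal/mol either way for the barrier at B3LYP-D3(BJ)/def2-TZVP: in the class itself that held for eight of ten or more of the steps.

With nothing added this step's barriers at B3LYP-D3(BJ)/def2-SVP and at B3LYP-D3(BJ)/def2-TZVP lie 2.9 kcal/mol apart; the class's median added gives a sum of 52.6 kcal/mol, 0.1 kcal/mol away: within the allowance.

This step is one of the 92 steps counted. With the geometries unchanged, a better level, ωB97M-V/def2-TZVP, gives this step a barrier of 61.6 kcal/mol.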